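`C/[CH:2]=[CH:3]/[CH:1]=[CH2:8].CC[C:5]#[C:7]C(=O)OC`

The forecaster reasoned from the ester group on C7 in `C/[CH:2]=[CH:3]/[CH:1]=[CH2:8].CC[C:5]#[C:7]C(=O)OC>>CC[C:5]1=[C:7](C(=O)OC)[CH2:8][CH:1]=[CH:3][C@H:2]1C`: it should pull electron density out of the triple bond and make C5 the more electrophilic end. As drawn, from left to right, this step is a Diels-Alder reaction with an alkyne as the dienophile. Turning an acyl group about its bond to the alkyne carbon can give more than one saddle point, and only one of them is given here, so its barrier is not shown to be the lowest; in a check of twelve reactions of ester and ketone alkynes (b3lyp-d3bj with def2-svp, three starts each, one group turned) two or three were found, the next about as high as the lowest on ten. Of the two molecules, partner A is `[CH2:8]=[CH:1]/[CH:3]=[CH:2]/C`, which bears C1, C2, C3 and C8, and partner B is `CC[C:5]#[C:7]C(=O)OC`, which bears C5 and C7.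

The forecaster judged that the methyl group on C2 would enrich the diene and place the larger frontier coefficient at the unsubstituted end C8. The best electronic match would then pair C8 with C5. The forecaster inferred that pairing C2 with C5 and C8 with C7 would be the less favourable sense. The methyl group on C2 and the ethyl group on C5 would also meet at one forming bond, and that meeting should add to the cost. Both effects were expected to push the barrier above that of the matched pairing. Bonding to C5 should still be more advanced than bonding to C7, and the forecaster concluded that C2-C5 would be the shorter partial bond. The two alkyl groups were expected to keep that bond from becoming very short. The forecaster pictured a transition state at the middle of the path.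

The setting, unless another is named: electronic energy, PBE0-D3(BJ)/def2-TZVP//B3LYP-D3(BJ)/def2-SVP, the gas phase, with a barrier measured from the separated molecules. Charges are IAO charges and bond orders are Wiberg bond orders in the IAO basis, at B3LYP-D3(BJ)/def2-SVP. Among the frontier orbitals of the separate molecules, the calculation places the HOMO of partner A at -6.2 eV at B3LYP-D3(BJ)/def2-SVP and the LUMO of partner B at -1.0 eV at B3LYP-D3(BJ)/def2-SVP. The gap from the HOMO of partner A to the LUMO of partner B at B3LYP-D3(BJ)/def2-SVP, 5.2 eV, is smaller than the gap from the HOMO of partner B to the LUMO of partner A at B3LYP-D3(BJ)/def2-SVP, 6.6 eV. On the way to the saddle point charge passes between the partners: partner A has given up 0.10 e of charge at the transition state, and partner B has taken up 0.10 e of charge at the transition state. Distortion and attraction come next: the 13.9 kcal/mol of electronic energy to distort partner A, the 15.9 kcal/mol of electronic energy to distort partner B and the electronic interaction energy of -13.6 kcal/mol between them add up to the barrier of 16.2 kcal/mol in electronic energy above the separated molecules at B3LYP-D3(BJ)/def2-SVP in the gas phase. The computed climb from the separated molecules comes to an 18.0 kcal/mol barrier in electronic energy above the separated molecules at PBE0-D3(BJ)/def2-TZVP//B3LYP-D3(BJ)/def2-SVP in the gas phase. The blind forecast of 23.0 kcal/mol for the barrier in electronic energy above the separated molecules at PBE0-D3(BJ)/def2-TZVP//B3LYP-D3(BJ)/def2-SVP in the gas phase came out 5.0 kcal/mol too high. For the step as a whole, the calculation has a reaction energy of -65.7 kcal/mol in electronic energy between the separate, relaxed molecules of the two sides at PBE0-D3(BJ)/def2-TZVP//B3LYP-D3(BJ)/def2-SVP in the gas phase.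

At the transition state the reacting atoms form a ring of six atoms. The optimised structure has a C8-C7 distance of 2.25 Å at the transition state, against a C8-C7 distance of 1.52 Å at the product end of the path. The blind forecast of 2.38 Å for C8-C7 at the transition state came out 0.13 Å too long, which counts as a hit. The second new bond shows a C2-C5 distance of 2.44 Å, against a C2-C5 distance of 1.52 Å at the product end of the path. The blind forecast of 2.22 Å for C2-C5 at the transition state came out 0.22 Å too short. The forecast that C2-C5 would be the shorter partial bond does not hold: it is the longer of the two.

As drawn, C8-C7 and C2-C5 form, C1-C3 rises to a double bond, C8-C1 and C3-C2 drop to single bonds, and the triple bond C7-C5 becomes a double bond. In the computed structure, the diene carbons show a bond order of 1.31 for C1-C3, a bond order of 1.58 for C8-C1 and a bond order of 1.57 for C3-C2. The bond between the alkyne carbons stands at a bond order of 2.41 for C7-C5. The new bonds carry a bond order of 0.29 for C8-C7 and a bond order of 0.24 for C2-C5. Along the path the bonds change in one stage. C8-C7 has covered 29% of the way to its product bond order at the transition state, and C2-C5 has covered 24% of the way to its product bond order. At the transition state, C8-C7 and C2-C5 are about equally far along. The two forming bonds have made 26% of their change in bond order on average at the transition state. The blind forecast that the transition state would be central does not hold: this is an early transition state.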